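The bonds to be made and broken are read from the labelled reaction `C[C:4](=O)[O:9][N:8]=[C:5]=N>>[H]/N=[C:5]1\[N:8]([C:4](C)=O)[O:9]1`. A carbon-nitrogen bond forms, a carbon-oxygen bond forms, a carbon-oxygen bond breaks and a carbon-nitrogen double bond becomes a single bond: this step and the other members of its class, steps that start from one molecule, taken from a public data set and computed anew, share this pattern of bonds. The class takes in which changing bonds share an atom and leaves out all else in a structure; in size the members go up to 9 non-hydrogen atoms. Two bonds have to be made, C4-N8 and O9-C5, and one has to be broken, C4-O9, while N8-C5 drops to a single bond. The reactant is an open chain, and neither structure carries a formal charge. C4 is the carbonyl carbon of an acetyl group: it bears a methyl group and a doubly bonded oxygen, and its third bond runs to O9. O9 is linked in turn to N8, and N8 bears nothing beyond O9 and C5. C5 stands between two double bonds, one to N8 and one to a terminal nitrogen that carries a single hydrogen; C5 itself bears neither hydrogen nor a carbon group. At the saddle point the reacting atoms C4, N8, C5 and O9 form a ring of four atoms. The product contains a new three-membered ring made up of C5, N8 and O9. In this ring N8 now bears the acetyl group, O9 is bonded to C5 and N8, and C5 has an exocyclic double bond to the terminal nitrogen. Counted from the minimum at the reactant end of the path: electronic energies, gas phase, geometries from B3LYP-D3(BJ)/def2-SVP throughout. From M06-2X/def2-TZVP to ωB97M-V/def2-TZVP this step's barrier goes from 58.6 kcal/mol to 56.4 kcal/mol: by -2.2 kcal/mol. That move has a median of -2.6 kcal/mol in its class (74 steps computed alike) and runs from -3.7 kcal/mol to -1.8 kcal/mol in eight of ten: this step lies inside that span. The barrier at ωB97M-V/def2-TZVP of a next step computed alike is estimated by its barrier at M06-2X/def2-TZVP with the class's median added, give or take 1.1 kcal/mol: eight of ten or more of the counted steps lay inside. Taken as it is, this step's barrier at M06-2X/def2-TZVP misses the one at ωB97M-V/def2-TZVP by 2.2 kcal/mol; with the median added the sum reads 56.0 kcal/mol and misses by 0.4 kcal/mol: within the allowance. This step is one of the 74 steps counted.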